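Which bonds have to be made and broken in the step `C[C:7]#[N+:5][N-:2]/[CH:8]=[N:1]/c1cccc(C#N)c1>>C[c:7]1[n:5][n:2][cH:8][n:1]1-c1cccc(C#N)c1`, and what stands at the reacting atoms?

The step drawn here, read from left to right, is a ring closure of an N-imidoyl nitrile imine to a 4H-1,2,4-triazole.

The bond to be made is C7-N1, and it closes the ring. No pair of bonded atoms comes apart: what has to be broken is part of a multiple bond. With the ring of the product written in localised bonds, C7-N5 is triple on the reactant side and double on the product side, and C8-N1 drops to a single bond. N2-C8 rises to a double bond.

The reactant is an open chain that runs from C7 through N5 and N2 to C8 and N1. It bears a formal positive charge on N5 and a formal negative charge on N2. The product is a neutral five-membered ring of three nitrogens and two carbons. Of the two atoms that join, C7 carries a methyl group and N1 a phenyl ring with a cyano group in the meta position. C8 carries one hydrogen. In the product, N1 has three single bonds, to C7, to C8 and to the phenyl ring.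

The two levels differ in how the energy is computed, not in the structures: the geometries are those of B3LYP-D3(BJ)/def2-SVP; the comparison is of electronic energies in the gas phase; reaction energies are differences between the reactant and the product, each at its lowest located minimum. From M06-2X/def2-TZVP to ωB97M-V/def2-TZVP this step's reaction energy goes from -49.6 kcal/mol to -53.5 kcal/mol, a shift of -3.9 kcal/mol. Within the class, over 65 counted steps, the shift has a median of -3.8 kcal/mol, eight of ten from -4.2 kcal/mol to -3.1 kcal/mol; this step, one of those counted, lies inside that span. On a further step of the class, the reaction energy at ωB97M-V/def2-TZVP is estimated as the one at M06-2X/def2-TZVP less 3.8 kcal/mol; 0.7 kcal/mol is the margin, as far as that span reaches from the median; it is the shift's spread that the margin measures: how near either level comes to the true value is another matter. Worked on this step, -49.6 kcal/mol less 3.8 kcal/mol makes -53.4 kcal/mol; at ωB97M-V/def2-TZVP the calculation gives -53.5 kcal/mol, a gap of 0.1 kcal/mol, inside the margin; taken over unchanged, the value at M06-2X/def2-TZVP would lie 3.9 kcal/mol from the one at ωB97M-V/def2-TZVP.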